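`Cc1ccc([C:4]2=[C:2](C)[CH2:7]C[CH2:9]2)cc1`

A para-tolyl group sits on C4 and a methyl group on C2, and these two carbons share the double bond of the five-membered ring. C9 stands next to C4 and C7 next to C2, and one unlabelled methylene carbon links C7 to C9. The named hydrogens are H7 on C7 and H9 on C9. The reaction as drawn is `Cc1ccc([C:4]2=[C:2](C)[CH2:7]C[CH2:9]2)cc1>>Cc1ccc([C:4]2=[CH:9]C[CH:7]=[C:2]2C)cc1.[H][H]`. The step drawn here, read from left to right, is a loss of dihydrogen from a five-membered ring (a 1,4-elimination across the ring). The drawing shows the H9-H7 bond forming while H9-C9 and C7-H7 break. C4-C2 drops to a single bond, and C9-C4 and C2-C7 each rise to a double bond.

From these structures the forecaster judged the step costly, with strong carbon-hydrogen bonds to stretch. The forecaster reasoned that the overall change should be uphill, so the transition state should resemble the products and be late. The aryl group on C4 was expected to conjugate with the new C9-C4 double bond. The forecaster inferred that H9-C9 would therefore change before H9-H7, which should form mainly beyond the saddle point. It expected no intermediate and no plateau, only a single saddle point on a path that would run in one stage.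

Turning to the calculation, the level is B3LYP-D3(BJ)/def2-SVP in the gas phase, the energies are given in electronic energy and a barrier is counted from the minimum at the reactant end of the path, unless something else is named. Throughout, bond orders are Wiberg bond orders in the IAO basis. Looking at H9-H7, H9-C9 and C7-H7, the point at 25% of the stretch of the path in which the bonds change has an electronic energy at B3LYP-D3(BJ)/def2-SVP in the gas phase of 53.3 kcal/mol above the minimum at the reactant end of the path, with 1.23 Å for H9-H7 (bond order 0.21), 1.40 Å for H9-C9 (0.67), 1.41 Å for C7-H7 (0.66).

Where does the transition state lie? 41% of the stretch of the path in which the bonds change lies before the transition state. As for its character, the blind forecast that the transition state would be late does not hold: at the transition state the three forming and breaking bonds stand, on average, at 55% of their change in bond order; under 40% counts as early and over 60% as late, so it is central; the per cent of the stretch measures something else, the place on the way.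

How high does the saddle point stand? The calculation gives a 64.5 kcal/mol barrier above the minimum at the reactant end of the path, in electronic energy at ωB97M-V/def2-TZVP//B3LYP-D3(BJ)/def2-SVP in the gas phase. On the path itself the climb comes out as a 60.9 kcal/mol barrier above the minimum at the reactant end of the path, in electronic energy at B3LYP-D3(BJ)/def2-SVP in the gas phase. The blind forecast of 60.0 kcal/mol for the barrier in electronic energy above the minimum at the reactant end of the path at B3LYP-D3(BJ)/def2-SVP in the gas phase came out 0.9 kcal/mol too low, which counts as a hit.

Do C7-H7 and H9-C9 change together or one after the other? Along the path C7-H7 and H9-C9 change together. For the breaking bonds, C7-H7 is half changed at 36% of the stretch of the path in which the bonds change, and H9-C9 is half changed at 37% of that stretch. At the forming bond, H9-H7 is half changed at 42% of that stretch. Regarding the sequence, the blind forecast that H9-C9 would change before H9-H7 along the path stays open: the calculation does not settle it. The forecast that the path would run in one stage holds: along the path the bonds change in one stage.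

Returning to H9-H7, H9-C9 and C7-H7, the point at 74% of the stretch of the path in which the bonds change has an electronic energy at B3LYP-D3(BJ)/def2-SVP in the gas phase of 51.1 kcal/mol above the minimum at the reactant end of the path, with 0.78 Å for H9-H7 (bond order 0.85), 1.92 Å for H9-C9 (0.10), 1.94 Å for C7-H7 (0.09). At 74% of that stretch the path is not yet at its end: the energy there lies 19.1 kcal/mol above the minimum at the product end of the path. The step as a whole carries a reaction energy of 32.0 kcal/mol between the minima at the two ends of the path, in electronic energy at B3LYP-D3(BJ)/def2-SVP in the gas phase.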